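`C[N+:6](C)([C@@H:1](C1OCCO1)[CH:4]=[CH2:3])[O-:8]`

The bonds to be made and broken are C3-O8 and C1-N6, in `C[N+:6](C)([C@@H:1](C1OCCO1)[CH:4]=[CH2:3])[O-:8]>>C[N:6](C)[O:8][CH2:3]/[CH:4]=[CH:1]/C1OCCO1`. As drawn, from left to right, this step is a [2,3]-Meisenheimer rearrangement of an allylic amine oxide. The reactant is neutral overall and carries two formal charges: N6 bears the positive charge and O8 the negative one. Besides O8, N6 carries two methyl groups and C1. C1 is a stereocentre with one hydrogen, the alkene carbon C4 and a five-membered ring holding two oxygen atoms, attached through the ring carbon that lies between those oxygens. C4 is doubly bonded to C3, a terminal methylene carbon, and this places O8 and C3 at the two ends of the five-atom chain O8, N6, C1, C4, C3. In the product `C[N:6](C)[O:8][CH2:3]/[CH:4]=[CH:1]/C1OCCO1`, O8 bears C3 as well as N6, and both formal charges are gone. C3-C4 drops to a single bond and C4-C1 rises to a double bond, drawn trans. C1 is now an alkene carbon and no longer a stereocentre. Electronic energies in the gas phase, barriers from the reactant at its lowest located minimum; both levels on geometries from B3LYP-D3(BJ)/def2-SVP. Between M06-2X/def2-TZVP and ωB97M-V/def2-TZVP this step's barrier moves by -1.4 kcal/mol: from 22.1 kcal/mol to 20.7 kcal/mol. The class's own record, 91 steps computed alike: a median move of -1.5 kcal/mol, eight of ten from -1.9 kcal/mol to +0.1 kcal/mol: this step lies inside that span. The median move of the class, -1.5 kcal/mol, falls short of the allowance in size, so the allowance weighs more; take what M06-2X/def2-TZVP gives for the barrier of a next step computed alike, add the class's median, and the result estimates the ωB97M-V/def2-TZVP barrier within an allowance of 1.6 kcal/mol: the sum lay that near in eight of ten or more of the steps counted. If nothing is added, this step's barrier at M06-2X/def2-TZVP is 1.4 kcal/mol off the one at ωB97M-V/def2-TZVP; adding the median gives 20.6 kcal/mol and leaves 0.1 kcal/mol: within the allowance. This step does not belong to the 91 steps counted.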